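Which atoms make up the ring in which the bonds change? Only the structures can say: `F[C:9]([CH:1]=[CH2:2])=[CH2:4].CC/[CH:6]=[N:7]/C>>CC[C@@H:6]1[CH2:2][CH:1]=[C:9](F)[CH2:4][N:7]1C`. In the diene `[CH2:2]=[CH:1][C:9](=[CH2:4])F` the chain runs C4, C9, C1, C2, with fluorine on C9. In `CC/[CH:6]=[N:7]/C` the two atoms that react are C6, which bears the ethyl group, and N7, which bears the methyl group. At the saddle point these six reacting atoms form a ring, and the transition state is endo, with ethyl as the reference group.

The step drawn here, read from left to right, is a hetero-Diels-Alder reaction of a diene with a heterodienophile.

What has to change along the way? C2-C6 forms and C4-N7 forms: those are the two new bonds. C1-C9 rises to a double bond. C2-C1 drops to a single bond, C9-C4 drops to a single bond, and C6-N7 drops to a single bond.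

Where do the structures behind the energies come from? The saddle point and the minima on both sides were optimised at B3LYP-D3(BJ)/def2-SVP, and every other level here is a single point on those geometries. Three questions are open. How high is the barrier at the geometry's own level? What do the other levels give for these same structures? How far does each of them stand from the reference?

A convention is needed before any energy: energies are given in electronic energy at B3LYP-D3(BJ)/def2-SVP in the gas phase and a barrier is counted from the separated molecules, unless something else is named.

The reference comes from the geometry's own level, where the step faces a 24.2 kcal/mol barrier at B3LYP-D3(BJ)/def2-SVP in the gas phase, in electronic energy, above the separated molecules. What happens with another functional on the same basis set? The step then faces a 22.4 kcal/mol barrier at PBE0-D3(BJ)/def2-SVP//B3LYP-D3(BJ)/def2-SVP in the gas phase, in electronic energy, above the separated molecules. And with that functional on another basis set? The calculation has a 24.8 kcal/mol barrier at PBE0-D3(BJ)/def2-TZVP//B3LYP-D3(BJ)/def2-SVP in the gas phase, in electronic energy, above the separated molecules.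

What separates the two ends of the step, level by level? The geometry's own level has a reaction energy of -31.6 kcal/mol at B3LYP-D3(BJ)/def2-SVP in the gas phase, in electronic energy, between the separate, relaxed molecules of the two sides. The next level in line has a reaction energy of -41.2 kcal/mol at PBE0-D3(BJ)/def2-SVP//B3LYP-D3(BJ)/def2-SVP in the gas phase, in electronic energy, between the separate, relaxed molecules of the two sides. The last one has a reaction energy of -34.5 kcal/mol at PBE0-D3(BJ)/def2-TZVP//B3LYP-D3(BJ)/def2-SVP in the gas phase, in electronic energy, between the separate, relaxed molecules of the two sides.

That leaves the barrier shifts, taken in the same order of levels. With B3LYP-D3(BJ)/def2-SVP as the reference, PBE0-D3(BJ)/def2-SVP//B3LYP-D3(BJ)/def2-SVP gives a barrier, counted from the separated molecules, that is 1.8 kcal/mol lower, in electronic energy in the gas phase. For the last level, with B3LYP-D3(BJ)/def2-SVP as the reference, PBE0-D3(BJ)/def2-TZVP//B3LYP-D3(BJ)/def2-SVP moves the barrier, counted from the separated molecules, by no more than 0.6 kcal/mol, in electronic energy in the gas phase: the two values count as about the same.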